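`C[CH:3]=[N+:4]=[N-:8].CO[C:9]#[CH:1]>>CO[C:9]1=[CH:1][N:8]=[N:4][C@@H:3]1C`

`CN(C)C(=O)[CH:3]=[N+:4]=[N-:8].CO[C:9]#[CH:1]>>CO[C:9]1=[CH:1][N:8]=[N:4][C@@H:3]1C(=O)N(C)C`

The pair shown is made of two reactions of a single class: each time, from left to right as drawn, a 1,3-dipolar cycloaddition of a diazo compound to an alkyne.

One group on C3 tells the two apart: the methyl member carries a methyl group there, the dimethylcarbamoyl member a dimethylcarbamoyl group. Read the left-hand side of either reaction and you have two molecules. One is the diazo compound, a chain of C3, N4 and N8 with a plus charge drawn on N4 and a minus charge on N8. The other is the alkyne, with a methoxy group on C9 and a hydrogen on C1. The right-hand side is one molecule, a five-membered ring running C3, C9, C1, N8, N4 and back to C3, with no charges drawn. In both members the same things change. Two new bonds appear, C3-C9 and N8-C1, and these close the ring. No bond is gone outright, and no atom leaves. C3-N4 drops to a single bond, and C9-C1 drops to a double bond. The changed group stands directly on C3, an atom whose bonds change, on both sides of the arrow. On the left it is attached to the diazo carbon; on the right, to the ring carbon that now holds C3-C9. In the dimethylcarbamoyl member its carbonyl carbon is the atom bonded to C3, and its nitrogen lies one atom further off.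

The same structures, those optimised at B3LYP-D3(BJ)/def2-SVP, are used at both levels; either member's reaction energy is a difference between the separate, relaxed molecules of the two sides: right-hand side less left-hand side; reaction energies are ranked with their signs, the more negative being the lower, and not ranked at 1.0 kcal/mol or less apart; the four reaction energies are electronic energies, computed for the gas phase.

Taken at M06-2X/def2-TZVP, the reaction energy is -63.4 kcal/mol in the methyl member's case and -54.0 kcal/mol in the dimethylcarbamoyl member's: the methyl member is lower in reaction energy by 9.4 kcal/mol.

For the reaction energy at ωB97M-V/def2-TZVP the calculation returns -68.5 kcal/mol for the methyl member and -59.6 kcal/mol for the dimethylcarbamoyl member; the difference comes to 8.9 kcal/mol, and the lower value belongs to the methyl member.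

On paper, the dimethylcarbamoyl member's reaction forwards and the methyl member's backwards add up to an exchange, whose energy is the dimethylcarbamoyl member's reaction energy less the methyl member's.

The step from M06-2X/def2-TZVP to ωB97M-V/def2-TZVP changes the reaction energy of the methyl member by -5.1 kcal/mol and that of the dimethylcarbamoyl member by -5.6 kcal/mol; with its sign, the difference is +9.4 kcal/mol before and +8.9 kcal/mol after the change, 0.5 kcal/mol apart.

For 566 counted pairs from 491 reactions of the class, signs aside, the median is 5.2 kcal/mol for a reaction energy's shift and 0.4 kcal/mol for a difference's change, and 0.7 kcal/mol bounds the change in eight pairs out of ten; a lower member can be named at M06-2X/def2-TZVP in 446 pairs: at ωB97M-V/def2-TZVP the same member is lower in 436, the other in none, and the call is too close in 10; this pair is one of the pairs counted for the class.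

In the case of one more pair from this class, estimate the difference at ωB97M-V/def2-TZVP by the one at M06-2X/def2-TZVP; eight times out of ten the two lie within 0.7 kcal/mol; the lower member stays the lower in 436 of 446 pairs that can be ranked; a difference changes by 0.4 kcal/mol in the median, a reaction energy on its own shifts by 5.2 kcal/mol: at least twice as much; what is measured is the change of level, not the error of either level.

Held against that rule, this pair's difference changes by 0.5 kcal/mol, within the rule's 0.7 kcal/mol; the ranking is the same both times: the methyl member lies lower at M06-2X/def2-TZVP and at ωB97M-V/def2-TZVP.

How often such an estimate holds was counted on some computed cases of the class; for further cases it may hold less often.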